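`COC(=O)C[NH2+:3][BH3-:8].CC(C)(F)[CH:1]=[O:9]`

I start with the groups on the reacting atoms. N3 carries H3, a further hydrogen, the boron B8 and a methylene carbon. That methylene carbon leads on to the methyl ester group. B8 carries H8 and two further hydrogens. N3 bears a formal plus charge and B8 a formal minus charge. In the other partner, C1 is double-bonded to O9, carries one hydrogen, and is bonded to a carbon that holds a fluorine and two methyl groups. O9 has no other neighbour. I write the whole step down: `COC(=O)C[NH2+:3][BH3-:8].CC(C)(F)[CH:1]=[O:9]>>COC(=O)C[NH:3][BH2:8].CC(C)(F)[CH2:1][OH:9]`.

The step drawn here, read from left to right, is a transfer of two hydrogens from an amine borane to a carbonyl group.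

Now I count the drawn changes. H3 goes from N3 to O9. H8 goes from B8 to C1. So two bonds form, H3-O9 and H8-C1. Two bonds break, H3-N3 and B8-H8. C1-O9 drops to a single bond. I note the layout too. The two hydrogens start on N3 and B8, which are bonded to each other. They end on O9 and C1, which are also bonded to each other. On the right side, N3 keeps B8 and one hydrogen, B8 keeps two hydrogens, and both formal charges are gone. O9 now holds the former H3, and C1 holds the former H8 beside its own hydrogen.

I fix my terms now. Unless something else is named, an energy here is an electronic energy at B3LYP-D3(BJ)/def2-SVP in the gas phase and a barrier is counted from the complex of the two partners. Bond orders are Wiberg bond orders in the IAO basis.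

I take the path from the left side of the drawing. The path has a single stage. Where does the transition state lie? 38% of the stretch of the path in which the bonds change lies before the transition state.

I look at H8 between B8 and C1, and at H3 between N3 and O9. 38% into the stretch of the path in which the bonds change, the electronic energy at B3LYP-D3(BJ)/def2-SVP in the gas phase stands at 7.8 kcal/mol above the complex of the two partners; H3-O9 is 1.41 Å long (bond order 0.25), H8-C1 is 1.40 Å long (0.40), H3-N3 is 1.12 Å long (0.63), B8-H8 is 1.36 Å long (0.53).

How high is the barrier? The calculation finds a barrier that comes to 7.8 kcal/mol above the complex of the two partners, in electronic energy at B3LYP-D3(BJ)/def2-SVP in the gas phase. Beside it stands a barrier that comes to 11.9 kcal/mol above the complex of the two partners, in electronic energy at ωB97M-V/def2-TZVP//B3LYP-D3(BJ)/def2-SVP in the gas phase.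

How far have the bond changes come at the transition state? Judged by how far the bond changes have come at the transition state, 34% on average (under 40% early, over 60% late), the transition state is early; the per cent of the stretch says where it lies on the way, which is another measure.

I move on along the path and read the same four bonds again: H3-O9, H8-C1, H3-N3 and B8-H8. 74% into the stretch of the path in which the bonds change, the electronic energy at B3LYP-D3(BJ)/def2-SVP in the gas phase stands at 9.5 kcal/mol below the complex of the two partners; H3-O9 is 0.98 Å long (bond order 0.76), H8-C1 is 1.11 Å long (0.83), H3-N3 is 1.73 Å long (0.11), B8-H8 is 1.74 Å long (0.11).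

The point at 74% of that stretch is not the path's end: its energy stands 10.8 kcal/mol above the minimum at the product end of the path. The calculation gives a -20.3 kcal/mol reaction energy between the minima at the two ends of the path, in electronic energy at B3LYP-D3(BJ)/def2-SVP in the gas phase.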